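Question: for the addition of `[CH2:4]=[CH:3][C:5](=[CH2:8])Cl` to `N#C/[CH:2]=[CH:7]/Cl`, how high is the barrier of one and the same saddle point when the energy is taken at several levels of theory?

The bonds change within a ring of six reacting atoms at the saddle point: C4, C3, C5 and C8 from the chlorinated four-carbon unit, C7 and C2 from the alkene that carries a cyano group on C2 and a chlorine atom on C7. The labelled reaction is `Cl[C:5]([CH:3]=[CH2:4])=[CH2:8].N#C/[CH:2]=[CH:7]/Cl>>N#C[C@H:2]1[CH2:4][CH:3]=[C:5](Cl)[CH2:8][C@@H:7]1Cl`. Reading the structures, C4-C2 forms and C8-C7 forms, which are the two new bonds. C4-C3 drops to a single bond, C5-C8 drops to a single bond, and C2-C7 drops to a single bond. C3-C5 rises to a double bond. The product `N#C[C@H:2]1[CH2:4][CH:3]=[C:5](Cl)[CH2:8][C@@H:7]1Cl` is a cyclohexene with a chlorine atom on the ring double bond at C5 and with the cyano group and the other chlorine atom on neighbouring ring carbons. The shape of the transition state is endo.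

The saddle point and the minima on both sides were optimised at B3LYP-D3(BJ)/def2-SVP in the gas phase; every other level enters as a single point on those geometries. Two things are open. What barrier does each level assign to this step? By how much, and in which direction, does each differ from the geometry's own level?

First the convention: unless something else is named, an energy here is an electronic energy at B3LYP-D3(BJ)/def2-SVP in the gas phase, and a barrier is counted from the separated molecules. For the climb to the saddle point, the geometry's own level yields a barrier of 14.5 kcal/mol in electronic energy above the separated molecules at B3LYP-D3(BJ)/def2-SVP in the gas phase. The next level to ask has another functional and another basis set, and it returns a barrier of 17.8 kcal/mol in electronic energy above the separated molecules at M06-2X/6-311+G(d,p)//B3LYP-D3(BJ)/def2-SVP in the gas phase. A third functional, taken with the basis set of the geometry, leads to a barrier of 12.9 kcal/mol in electronic energy above the separated molecules at PBE0-D3(BJ)/def2-SVP//B3LYP-D3(BJ)/def2-SVP in the gas phase. With that same functional and its second basis set, the calculation finds a barrier of 15.3 kcal/mol in electronic energy above the separated molecules at PBE0-D3(BJ)/def2-TZVP//B3LYP-D3(BJ)/def2-SVP in the gas phase.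

Now the shifts against the geometry's own level, in the same order. In electronic energy in the gas phase, the change from B3LYP-D3(BJ)/def2-SVP to M06-2X/6-311+G(d,p)//B3LYP-D3(BJ)/def2-SVP raises the barrier, counted from the separated molecules, by 3.3 kcal/mol. In electronic energy in the gas phase, the change from B3LYP-D3(BJ)/def2-SVP to PBE0-D3(BJ)/def2-SVP//B3LYP-D3(BJ)/def2-SVP lowers the barrier, counted from the separated molecules, by 1.6 kcal/mol. In electronic energy in the gas phase, the change from B3LYP-D3(BJ)/def2-SVP to PBE0-D3(BJ)/def2-TZVP//B3LYP-D3(BJ)/def2-SVP moves the barrier, counted from the separated molecules, by 0.7 kcal/mol, which counts as about the same.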